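A: Start from `CN(C)[C:8]([O:9][C@@H:7](C(F)F)[CH:4]=[CH2:3])=[CH2:1]`. O9 links C8 and C7. C8 carries the dimethylamino group and the methylene end C1. C7 carries the difluoromethyl group and the vinyl unit C4-C3.

B: Which bonds have to change to reach `CN(C)[C:8](=[O:9])[CH2:1][CH2:3]/[CH:4]=[CH:7]\C(F)F`?

A: C1-C3 forms and O9-C7 breaks. C8-O9 rises to a double bond, as does C7-C4. C1-C8 drops to a single bond, and so does C4-C3. The reacting atoms form a ring of six atoms at the transition state, in the boat shape.

B: What would someone say who saw only the drawings?

A: The forecaster reasoned that the amino nitrogen supports the developing carbonyl and so eases the climb. It thought the difluoromethyl group would make the oxygen less willing to leave C7, and that the boat would add some cost against a chair. For the reaction energy, the forecaster argued that trading the ether bond and one alkene for an amide carbonyl and a new carbon-carbon single bond should release energy, and that the cis alkene would take a part of it back.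

B: Then fix the convention.

A: Here it is: barriers are counted from the reactant at its lowest located minimum; unless something else is named they are given in electronic energy, in the gas phase, at ωB97M-V/def2-TZVP//B3LYP-D3(BJ)/def2-SVP. For this boat saddle point the calculation gives a barrier of 28.5 kcal/mol in electronic energy above the reactant at its lowest located minimum at ωB97M-V/def2-TZVP//B3LYP-D3(BJ)/def2-SVP in the gas phase.

B: And the verdict on the height?

A: The blind forecast of 26.0 kcal/mol for the barrier in electronic energy above the reactant at its lowest located minimum at ωB97M-V/def2-TZVP//B3LYP-D3(BJ)/def2-SVP in the gas phase was 2.5 kcal/mol too low.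

B: Does the starting point of the count matter?

A: Counting along the path, one finds a barrier of 28.5 kcal/mol in electronic energy above the minimum at the reactant end of the path at ωB97M-V/def2-TZVP//B3LYP-D3(BJ)/def2-SVP in the gas phase.

B: Same geometries, other levels?

A: Side by side, on the geometries optimised at B3LYP-D3(BJ)/def2-SVP, the saddle point's and those of the minima on both sides, the barrier in electronic energy above the reactant at its lowest located minimum in the gas phase comes to 23.2 kcal/mol at B3LYP-D3(BJ)/def2-SVP, 22.6 kcal/mol at B3LYP-D3(BJ)/6-31G(d), 29.3 kcal/mol at M06-2X/def2-TZVP, 29.3 kcal/mol at ωB97X-D/def2-SVP and 28.5 kcal/mol at ωB97M-V/def2-TZVP. As shifts: set against B3LYP-D3(BJ)/def2-SVP, B3LYP-D3(BJ)/6-31G(d)//B3LYP-D3(BJ)/def2-SVP moves the barrier, counted from the reactant at its lowest located minimum, by 0.6 kcal/mol, which counts as about the same, both in electronic energy in the gas phase. Next, set against B3LYP-D3(BJ)/def2-SVP, M06-2X/def2-TZVP//B3LYP-D3(BJ)/def2-SVP raises the barrier, counted from the reactant at its lowest located minimum, by 6.2 kcal/mol, both in electronic energy in the gas phase. Likewise, set against B3LYP-D3(BJ)/def2-SVP, ωB97X-D/def2-SVP//B3LYP-D3(BJ)/def2-SVP raises the barrier, counted from the reactant at its lowest located minimum, by 6.1 kcal/mol, both in electronic energy in the gas phase.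

B: What about the two ends of the step?

A: The computed result is a reaction energy in electronic energy between the separate, relaxed molecules of the two sides at ωB97M-V/def2-TZVP//B3LYP-D3(BJ)/def2-SVP in the gas phase that comes to -33.6 kcal/mol. Regarding that quantity, the blind forecast of -21.0 kcal/mol for the reaction energy in electronic energy between the separate, relaxed molecules of the two sides at ωB97M-V/def2-TZVP//B3LYP-D3(BJ)/def2-SVP in the gas phase was 12.6 kcal/mol too high.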